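Bonds to account for in `C[C:4](C)=[S+:7][O-:6].C[C:8]#[C:3]c1ccc(C#N)cc1>>C[C:4]1(C)[S:7][O:6][C:3](c2ccc(C#N)cc2)=[C:8]1C`: C4-C8 and O6-C3 are the two that form. The step drawn here, read from left to right, is a 1,3-dipolar cycloaddition of a sulfine (a thiocarbonyl oxide) to an alkyne. On the breaking side the list is empty as drawn; what goes is one pi bond from each molecule. The sulfine is a chain of three atoms: C4, S7, O6. C4 carries two methyl groups and is double-bonded to S7. S7 carries the formal positive charge, and O6, singly bound to S7, carries the formal negative charge. C4 and O6 are the two ends of that chain, and they are the atoms that take up new bonds. In the alkyne, C8 and C3 are joined by the triple bond. C8 carries a methyl group, and C3 carries a benzene ring with a cyano group in the para position. The two alkyne carbons bear different groups, and the drawing pairs C4 with the methyl-bearing C8 and O6 with the aryl-bearing C3. C4-S7 drops to a single bond, and C8-C3 goes from triple to double. New in the product is a five-membered ring with sulfur and oxygen side by side and no formal charges: C4 is now a saturated carbon with its two methyl groups, and C3 bears the ring oxygen and the aryl group on a carbon-carbon double bond. Counted from the complex of the two partners: electronic energies, gas phase, geometries from B3LYP-D3(BJ)/def2-SVP throughout. The barrier of this step: 28.8 kcal/mol at B3LYP/def2-SVP; 24.0 kcal/mol at B3LYP-D3(BJ)/def2-SVP; the move, -4.8 kcal/mol. Of its class 50 steps are computed alike: for them that move has a median of -2.9 kcal/mol, and eight of ten lie between -4.0 kcal/mol and -1.4 kcal/mol: this step lies under the lower end of that span. Add the class's median to a barrier at B3LYP/def2-SVP: in eight of ten or more of these steps the sum lay within 1.5 kcal/mol of the barrier at B3LYP-D3(BJ)/def2-SVP; on a next step of the class allow for as much. Left as it stands, this step's 28.8 kcal/mol at B3LYP/def2-SVP lies 4.8 kcal/mol from its barrier at B3LYP-D3(BJ)/def2-SVP; adding the median gives 25.9 kcal/mol and leaves 1.9 kcal/mol: outside the allowance. This step is itself among the 50 steps counted.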